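`C=[C:9]1[C:8](=O)[NH:3][C:2]1(C)C`

Four atoms carry every change in this step: C2, N3, C8 and C9, which at the saddle point form a ring of four reacting atoms. The starting material `C=[C:9]1[C:8](=O)[NH:3][C:2]1(C)C` is a cyclic amide. C8 is the carbonyl carbon and is joined to N3 and to C9. N3 is also joined to C2, which bears two methyl groups. C9 carries a methylene group outside the ring and is joined to C2 as well.

The products are `C=[C:9]=[C:2](C)C` and `O=[C:8]=[NH:3]`. Reading from one side of the equation to the other, C8-C9 breaks and C2-N3 breaks. C2-C9 rises to a double bond, so that C9 ends as the central carbon of two cumulated double bonds. N3-C8 rises to a double bond, and C8 is then doubly bonded both to nitrogen and to oxygen. One molecule becomes two, and no atom outside these four changes its neighbours.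

The saddle point and the minima on both sides of it were optimised at B3LYP-D3(BJ)/def2-SVP in the gas phase; every other level discussed below is a single point on those geometries. Two questions are open. How high is the barrier to this cleavage? By how much does the number differ when one of the other three levels takes the place of the geometry's own? The convention comes before any energy: unless something else is named, an energy here is an electronic energy at B3LYP-D3(BJ)/def2-SVP in the gas phase, and a barrier is counted from the minimum at the reactant end of the path.

The shifts are taken one level at a time, starting with the level that keeps the same basis set. In the calculation, set against B3LYP-D3(BJ)/def2-SVP, B3LYP/def2-SVP//B3LYP-D3(BJ)/def2-SVP moves the barrier, counted from the minimum at the reactant end of the path, by 0.3 kcal/mol, which counts as about the same, both in electronic energy in the gas phase. Two levels remain, both with the other basis set. For the former of them, set against B3LYP-D3(BJ)/def2-SVP, M06-2X/def2-TZVP//B3LYP-D3(BJ)/def2-SVP raises the barrier, counted from the minimum at the reactant end of the path, by 1.5 kcal/mol, both in electronic energy in the gas phase. For the remaining one, set against B3LYP-D3(BJ)/def2-SVP, ωB97M-V/def2-TZVP//B3LYP-D3(BJ)/def2-SVP raises the barrier, counted from the minimum at the reactant end of the path, by 3.1 kcal/mol, both in electronic energy in the gas phase. These statements concern this one saddle point and these four levels only; nothing here shows which of the numbers is the right one.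

The barriers themselves come next, in the same order of levels. Computed for the cleavage of `C=C1C(=O)NC1(C)C`, the barrier in electronic energy above the minimum at the reactant end of the path in the gas phase, always with the saddle point and the minima on both sides as optimised at B3LYP-D3(BJ)/def2-SVP, comes to 52.6 kcal/mol at B3LYP-D3(BJ)/def2-SVP, 52.9 kcal/mol at B3LYP/def2-SVP, 54.1 kcal/mol at M06-2X/def2-TZVP and 55.7 kcal/mol at ωB97M-V/def2-TZVP.

The energy of the product end of the path is a separate matter. The geometry's own level yields a reaction energy in electronic energy between the minima at the two ends of the path at B3LYP-D3(BJ)/def2-SVP in the gas phase that comes to 19.7 kcal/mol. The single points on the same minima give a reaction energy in electronic energy between the minima at the two ends of the path at B3LYP/def2-SVP//B3LYP-D3(BJ)/def2-SVP in the gas phase that comes to 17.9 kcal/mol. Next stands a reaction energy in electronic energy between the minima at the two ends of the path at M06-2X/def2-TZVP//B3LYP-D3(BJ)/def2-SVP in the gas phase that comes to 16.7 kcal/mol. The remaining entry is a reaction energy in electronic energy between the minima at the two ends of the path at ωB97M-V/def2-TZVP//B3LYP-D3(BJ)/def2-SVP in the gas phase that comes to 19.5 kcal/mol.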